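`C=C/[CH:3]=[N+:2](/C)[CH2-:9].C[C:5]#[C:7]C(F)(F)F>>C=C[C@@H:3]1[N:2](C)[CH2:9][C:7](C(F)(F)F)=[C:5]1C`

`C=C/[CH:3]=[N+:2](/C)[CH2-:9].CC[C:7]#[C:5]C>>C=C[C@H:3]1[N:2](C)[CH2:9][C:7](CC)=[C:5]1C`

The pair shown is made of two reactions of a single class: each time, from left to right as drawn, a 1,3-dipolar cycloaddition of an azomethine ylide to an alkyne.

The trifluoromethyl member and the ethyl member start from the same azomethine ylide, with a vinyl group on C3, a methyl group on N2, and formal charges drawn on N2 and C9; both alkynes carry a methyl group on C5. Each left-hand side is two separate molecules, the ylide and an alkyne. Each right-hand side is one molecule with no formal charges: a five-membered ring made up of C3, N2, C9, C7 and C5. Two bonds form, C3-C5 and C9-C7. No bond is gone outright. C5-C7, a triple bond on the left, is a double bond on the right, and C3-N2 drops to a single bond. The one group that differs is on C7: the trifluoromethyl member has a trifluoromethyl group there, the ethyl member an ethyl group. On both sides this group stands directly on C7, an atom whose bonds change. On the left, C7 is one end of the triple bond; on the right, it is a ring carbon carrying the new bond to C9 and the double bond to C5.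

The structures of reactants and products were optimised once, at B3LYP-D3(BJ)/def2-SVP, and both levels use them; a reaction energy is, for both members, the difference between the separate, relaxed molecules of the two sides, left-hand side subtracted from right-hand side; which member has the lower, that is the more negative, reaction energy is said only for differences above 1.0 kcal/mol; gas phase and electronic energy are common to the four reaction energies.

The trifluoromethyl member has a reaction energy of -80.3 kcal/mol at M06-2X/def2-TZVP, the ethyl member one of -73.4 kcal/mol; the difference comes to 6.9 kcal/mol, and the lower value belongs to the trifluoromethyl member.

At ωB97M-V/def2-TZVP the trifluoromethyl member shows a reaction energy of -86.6 kcal/mol, the ethyl member one of -80.3 kcal/mol; the two differ by 6.3 kcal/mol, with the trifluoromethyl member the lower.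

On paper, the ethyl member's reaction forwards and the trifluoromethyl member's backwards add up to an exchange, whose energy is the ethyl member's reaction energy less the trifluoromethyl member's.

Putting ωB97M-V/def2-TZVP in place of M06-2X/def2-TZVP shifts the trifluoromethyl member's reaction energy by -6.3 kcal/mol and the ethyl member's by -6.9 kcal/mol; the difference was +6.9 kcal/mol and becomes +6.3 kcal/mol: a change of 0.6 kcal/mol.

In this class, where 876 pairs of 582 reactions are counted, a pair's difference changes by a median of 0.4 kcal/mol, against 5.6 kcal/mol for a reaction energy alone, both as sizes; in eight pairs out of ten the change is 0.9 kcal/mol or less; a lower member is named at M06-2X/def2-TZVP in 762 pairs; at ωB97M-V/def2-TZVP that member stays lower in 750, gives way in none, and the call is too close in 12; this pair was itself counted for the class.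

On a further pair from this class, carry the difference at M06-2X/def2-TZVP over unchanged; eight times out of ten the difference at ωB97M-V/def2-TZVP lies within 0.9 kcal/mol of that; in 750 of the 762 ranked pairs the lower member stays the same; a difference changes by 0.4 kcal/mol in the median, a reaction energy on its own shifts by 5.6 kcal/mol: at least twice as much; agreement between the two settings is counted; the accuracy of either level is a separate matter.

In this pair the difference changes by 0.6 kcal/mol, within the rule's 0.9 kcal/mol; the ranking is the same both times: the trifluoromethyl member lies lower at M06-2X/def2-TZVP and at ωB97M-V/def2-TZVP.

How often such an estimate holds was counted on some computed cases of the class; for further cases it may hold less often.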